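Which bonds change in the step `FC(F)(F)/[CH:7]=[CH:3]/[CH2:1][Si:5](F)(F)F>>FC(F)(F)[C@@H:7]([CH:3]=[CH2:1])[Si:5](F)(F)F`, what does its transition state look like, and what does the step cost?

On the left, Si5 carries three fluorines and stands on C1, a methylene carbon. C1 is joined to C3, and C3 is double-bonded to C7, which bears the trifluoromethyl group and one hydrogen. The two ends of the three-carbon chain thus differ in their neighbours: C7 has the trifluoromethyl group, while C1 has only silicon and hydrogens. On the right, Si5 stands on C7, so one carbon now holds both silicon and the trifluoromethyl group, and C1 is a methylene end double-bonded to C3. The three carbons stay linked in a chain on both sides, and the three fluorines stay on silicon.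

The step drawn here, read from left to right, is a 1,3-silyl shift of an allylsilane.

Si5-C7 forms and Si5-C1 breaks. C3-C7 drops to a single bond, and C1-C3 rises to a double bond.

Three questions are open. How long are the two bonds to silicon at the transition state? How far has each of them come? Does charge shift between the end carbons C1 and C7 on the way there?

The optimised structure has 2.17 Å for Si5-C7 and 2.19 Å for Si5-C1 at the transition state. For scale, silicon starts with Si5-C1 at 1.85 Å at the reactant end of the path and finishes with Si5-C7 at 1.87 Å at the product end of the path.

Bond orders give the second answer, and the charges are IAO charges and the bond orders are of Wiberg's kind, in the IAO basis, at B3LYP-D3(BJ)/def2-SVP. The two bonds to silicon come out with Si5-C7 with a bond order of 0.35 at the transition state and Si5-C1 with a bond order of 0.34. The carbon chain between the two ends has C1-C3 with a bond order of 1.35 and C3-C7 with a bond order of 1.23. Si5-C7 has made 42% of its change in bond order, while Si5-C1 has made 61% of its change in bond order. Si5-C1 is further along than Si5-C7 at the transition state. On the scale of the path, the two forming and breaking bonds have made 52% of their change in bond order on average at the transition state, and the saddle point is central. Along the path the bonds change in one stage.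

Now the charges. C1 has -0.59 e on C1 at the reactant end of the path, then -0.43 e on C1 at the transition state. C7 has -0.20 e on C7 at the reactant end of the path, then -0.39 e on C7 at the transition state. The atom that moves has 1.78 e on Si5 at the reactant end of the path, then 1.79 e on Si5 at the transition state.

What remains is the height of the climb. Barriers are counted from the reactant at its lowest located minimum; unless something else is named they are given in electronic energy, in the gas phase, at ωB97M-V/def2-TZVP//B3LYP-D3(BJ)/def2-SVP. The calculation gives a 46.5 kcal/mol barrier in electronic energy above the reactant at its lowest located minimum at ωB97M-V/def2-TZVP//B3LYP-D3(BJ)/def2-SVP in the gas phase.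

Does the medium alter that height? Going from the gas phase to the SMD (solvation model based on density) continuum model of acetonitrile at B3LYP-D3(BJ)/def2-SVP, in electronic energy, lowers the barrier, counted from the reactant at its lowest located minimum, by 1.8 kcal/mol. Going from the gas phase to the SMD (solvation model based on density) continuum model of toluene at B3LYP-D3(BJ)/def2-SVP, in electronic energy, moves the barrier, counted from the reactant at its lowest located minimum, by 0.6 kcal/mol, which counts as about the same.

Where does the step end? The step closes with a reaction energy in electronic energy between the separate, relaxed molecules of the two sides at ωB97M-V/def2-TZVP//B3LYP-D3(BJ)/def2-SVP in the gas phase that comes to 3.2 kcal/mol.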